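The bonds we have to account for today are all in this step, so let us write it on the board: `C[Si](C)(C)[C:3]1=[CH:5][C:9](=O)[C@@H:1]1F>>C[Si](C)(C)/[C:3]([CH:5]=[C:9]=O)=[CH:1]\F`. C9-C1 breaks. C3-C1 rises to a double bond, C9-C5 rises to a double bond, and C5-C3 drops to a single bond. Look at the left-hand side: C1, C3, C5 and C9 make a four-membered ring. C1 carries the fluorine, C3 carries the trimethylsilyl group, and C9 carries the carbonyl oxygen. On the right-hand side the ring is gone, and the oxygen ends a chain at C9.

The step drawn here, read from left to right, is an electrocyclic ring opening of a cyclobutenone to a vinylketene.

We have the saddle point and the minima on both sides as optimised at B3LYP-D3(BJ)/def2-SVP, and each other level we discuss is a single point on those geometries. Three questions go on the board. How far does the barrier differ from level to level? How high is the saddle point at each level? And where does the product stand relative to the reactant?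

For the convention, unless something else is named, an energy here is an electronic energy at B3LYP-D3(BJ)/def2-SVP in the gas phase and a barrier is counted from the reactant at its lowest located minimum.

We take the shifts first. With B3LYP-D3(BJ)/def2-SVP as the reference, B3LYP/6-31G(d)//B3LYP-D3(BJ)/def2-SVP gives a barrier, counted from the reactant at its lowest located minimum, that is 1.4 kcal/mol higher, in electronic energy in the gas phase. Next on the board comes the other shift. With B3LYP-D3(BJ)/def2-SVP as the reference, ωB97M-V/def2-TZVP//B3LYP-D3(BJ)/def2-SVP gives a barrier, counted from the reactant at its lowest located minimum, that is 4.0 kcal/mol higher, in electronic energy in the gas phase.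

Now we can write the barriers themselves: the barrier in electronic energy above the reactant at its lowest located minimum in the gas phase, always with the saddle point and the minima on both sides as optimised at B3LYP-D3(BJ)/def2-SVP, comes to 21.3 kcal/mol at B3LYP-D3(BJ)/def2-SVP, 22.7 kcal/mol at B3LYP/6-31G(d) and 25.3 kcal/mol at ωB97M-V/def2-TZVP.

That leaves the two ends of the path, the reactant `C[Si](C)(C)C1=CC(=O)[C@@H]1F` and the product `C[Si](C)(C)/C(C=C=O)=C\F`. At the level of the geometries we write down a reaction energy of -5.1 kcal/mol in electronic energy between the reactant and the product, each at its lowest located minimum at B3LYP-D3(BJ)/def2-SVP in the gas phase. Beside it goes a reaction energy of -1.2 kcal/mol in electronic energy between the reactant and the product, each at its lowest located minimum at B3LYP/6-31G(d)//B3LYP-D3(BJ)/def2-SVP in the gas phase. The third line on the board is a reaction energy of -1.2 kcal/mol in electronic energy between the reactant and the product, each at its lowest located minimum at ωB97M-V/def2-TZVP//B3LYP-D3(BJ)/def2-SVP in the gas phase.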